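One group is all that separates our two dienes: `[CH2:1]=[CH:4]/[CH:5]=[CH:8]/F` has a fluorine on C8, and `[CH2:1]=[CH:4]/[CH:5]=[CH:8]/C` has a methyl group on that same carbon. We call them the fluoro member and the methyl member. Both meet the same partner, `O=C1C=CC(=O)[C:7](F)=[CH:3]1`, whose C3 and C7 are the atoms that react, with C7 bearing a fluorine of its own. Two bonds form, C1-C3 and C8-C7, and the reacting atoms make a ring of six atoms. That puts the varied group directly on an atom that gains a bond. What does the swap do to the barrier? Which of the new bonds answers to it, and what happens to the charge on C8?

Let us take the barrier now, and we settle our convention on the board: the level is ωB97M-V/def2-TZVP//B3LYP-D3(BJ)/def2-SVP in the gas phase and the energies are given in electronic energy, unless something else is named; a barrier is counted from the separated molecules. The members are compared by their exo transition states, and the endo ones are left out. Between our two dienes, going from the methyl member to the fluoro member raises the barrier in electronic energy above the separated molecules at ωB97M-V/def2-TZVP//B3LYP-D3(BJ)/def2-SVP in the gas phase by 1.9 kcal/mol, from 16.8 kcal/mol to 18.7 kcal/mol.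

We turn to the transition states and fix our terms: by bond order is meant the Wiberg bond order in the IAO basis, by charge the IAO charge, at B3LYP-D3(BJ)/def2-SVP. The group stands on C8. The bond to ask about next is C8-C7, the one that this carbon makes to the partner. Here C8-C7 stands at 29% of its change in bond order at the transition state of the fluoro member, and C8-C7 stands at 24% of its change in bond order at the transition state of the methyl member. Then comes C1-C3, the new bond at the methylene end of the diene: the share of its change in bond order that C1-C3 has made at the transition state of the fluoro member, 40%, is smaller than that at the transition state of the methyl member, 49%. Taking the methyl member by itself, at the transition state of the methyl member, C1-C3 is further along than C8-C7. Where on the path do these structures sit? The transition state is early in both members.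

Now the charge on C8 itself, the carbon that carries the group: the charge on C8 at the transition state of the fluoro member, 0.17 e, is more positive than that at the transition state of the methyl member, -0.07 e. On the other three carbons of the new bonds, the two members are about the same in the charge on C1, the charge on C3 and the charge on C7, all at the transition state.

Where does the step end? C4-C5 rises to a double bond, while C1-C4, C5-C8 and C3-C7 each drop to a single bond, giving `O=C1C=CC(=O)[C@@]2(F)[C@@H]1CC=C[C@@H]2F` and `C[C@H]1C=CC[C@@H]2C(=O)C=CC(=O)[C@@]21F`. For these end points, the reaction energy in electronic energy between the separate, relaxed molecules of the two sides at ωB97M-V/def2-TZVP//B3LYP-D3(BJ)/def2-SVP in the gas phase for the fluoro member, -43.6 kcal/mol, is higher than that for the methyl member, -44.7 kcal/mol. Finally, we look at the two barriers once again: the barrier in electronic energy above the separated molecules at B3LYP-D3(BJ)/def2-SVP in the gas phase for the fluoro member, 12.4 kcal/mol, is higher than that for the methyl member, 9.1 kcal/mol.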